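In `[H]/[C-:7]=[N+:9](\C)C=O.C[CH3:6]>>C[N:9](C=O)[CH2:7][CH2:6]C` the bonds to be made are C7-H6 and C7-C6, and the bond to be broken is C6-H6. What is called its class here: steps of two public data sets, computed anew, whose bonds form, break and change in order between the same elements and in the same pattern as this one's. One reactant, `[H]/[C-:7]=[N+:9](\C)C=O`, is drawn with a formal negative charge on C7 and a formal positive charge on N9, and a double bond joins these two atoms. C7 carries one hydrogen and is otherwise bound to N9 alone. N9 carries a methyl group and a formyl group, and the formyl carbon bears a hydrogen of its own and a doubly bonded oxygen. The other reactant, `C[CH3:6]`, is ethane, drawn without charges. Its two carbons are equivalent as drawn, and the labels single out one of them: C6 bears H6, two further hydrogens and a methyl group. Two molecules stand on the left of the arrow and one on the right, and every atom of both reactants reappears in that one molecule. H6 passes from C6 to C7 in the same step in which C6 becomes bound to C7. C7-H6 forms, C7-C6 forms, C6-H6 breaks, and C7-N9 drops to a single bond. At the saddle point, three of the four named atoms, C7, C6 and H6, form a ring, and C7-N9, a bond that changes, lies outside it. The methyl and formyl groups on N9 take part in none of the listed changes. New in the product, `C[CH2:6][CH2:7][N:9](C)C=O`, is a propyl chain on a neutral N9: C7 is now a methylene carbon bearing the former H6 and its original hydrogen, and C6 is a methylene carbon bound to C7. Geometries from B3LYP-D3(BJ)/def2-SVP; on them electronic energies in the gas phase, barriers from the separated molecules. 18.7 kcal/mol at M06-2X/def2-TZVP, 20.0 kcal/mol at ωB97M-V/def2-TZVP: this step's barrier moves by +1.3 kcal/mol between the two. In its class, 48 steps computed alike, the same change comes to +1.0 kcal/mol in the median and to between +0.1 kcal/mol and +1.9 kcal/mol in eight of ten: this step lies inside that span. Add the class's median to a barrier at M06-2X/def2-TZVP: in eight of ten or more of these steps the sum lay within 0.9 kcal/mol of the barrier at ωB97M-V/def2-TZVP; on a next step of the class allow for as much. For this step too the sum came within the allowance: 19.7 kcal/mol, 0.3 kcal/mol from its barrier at ωB97M-V/def2-TZVP; taken as it is, the barrier at M06-2X/def2-TZVP misses that at ωB97M-V/def2-TZVP by 1.3 kcal/mol; this step is one of the 48 steps counted.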